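Here is the drawing I have to read: `C[C:1](=[CH2:9])[CH:5]=[O:4].CCS[CH:3]=[CH2:6]>>CCS[C@H:3]1[O:4][CH:5]=[C:1](C)[CH2:9][CH2:6]1`. The forecaster thought of the conjugated aldehyde as the four-atom component and of the sulfur-bearing alkene as the two-atom partner.

As drawn, from left to right, this step is a hetero-Diels-Alder reaction of a heterodiene with an alkene.

Partner A is `[CH2:9]=[C:1](C)[CH:5]=[O:4]`, which bears C1, O4, C5 and C9, and partner B is `[CH2:6]=[CH:3]SCC`, which bears C3 and C6.

I pin the atoms down. C1 carries the methyl group. C5 is the carbonyl carbon and O4 is its oxygen. C9 is the methylene end of partner A. C3 carries the ethylthio group and C6 is the methylene end of partner B. Two bonds form: C9-C6 and O4-C3. C5-O4 drops to a single bond. C9-C1 drops to a single bond. C6-C3 drops to a single bond. C1-C5 rises to a double bond. The product ring holds six atoms.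

Now the reasoning from the structures alone. The forecaster reasoned that the aldehyde was electron-poor and the vinyl sulfide electron-rich. The forecaster expected the new bonds to be polarized. The sulfur lone pair should stabilize positive charge on C3. The forecaster expected C9-C6 to form well ahead of the carbon-oxygen bond for that reason. C9-C6 would then sit at a typical forming distance at the saddle point. O4-C3 would stay long, and its two atoms would only be starting to interact. The methyl group on C1 should make the heterodiene slightly less electrophilic. The forecaster expected the barrier to stand above that of the parent aldehyde. The forecaster concluded that the transition state would be early, with the carbon-oxygen bond barely formed and the ring still far from its final geometry.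

Now the calculation. I begin with the saddle point itself, which has a single imaginary frequency of 467i cm-1. The reacting atoms form a ring of six atoms, and the arrangement is exo. The path runs in one stage.

Next, the carbon-carbon contact. The optimised structure has C9-C6 measuring 1.94 Å at the transition state. The forecast of 2.08 Å for C9-C6 was 0.14 Å too long, which counts as a hit.

I move across the ring to the oxygen. There I find O4-C3 measuring 2.50 Å. The forecast of 2.65 Å for O4-C3 was 0.15 Å too long, which counts as a hit. For scale, I set beside these C9-C6 measuring 1.53 Å at the product end of the path and O4-C3 measuring 1.42 Å.

Lengths are settled, so I turn to bond orders. Bond orders are Wiberg bond orders in the IAO basis and charges are IAO charges, at B3LYP-D3(BJ)/def2-SVP. The forming bonds show a bond order of 0.53 for C9-C6 at the transition state and a bond order of 0.16 for O4-C3. In the old framework I read a bond order of 1.29 for C1-C5, a bond order of 1.35 for C9-C1 and a bond order of 1.58 for C5-O4. The alkene of partner B shows a bond order of 1.42 for C6-C3.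

How far has each new bond come? C9-C6 stands at 53% of its change in bond order, and O4-C3 stands at 16% of its change in bond order. On average the two forming bonds stand at 34% of their change in bond order. The same structure carries a synchronicity of 0.47 at the transition state. Now the motion across the saddle: C9-C6 makes up 93% of the stretching of the two forming bonds in the imaginary mode, and O4-C3 makes up 7% of the stretching of the two forming bonds in the imaginary mode. The blind forecast that the transition state would be early holds: the saddle point is early.

That leaves the energy, and I fix the convention before any figure. What follows is electronic energy at ωB97M-V/def2-TZVP on geometries from B3LYP-D3(BJ)/def2-SVP in the gas phase, with each barrier counted from the complex of the two partners, wherever nothing else is named. Over the whole step I get a reaction energy of -28.8 kcal/mol between the minima at the two ends of the path, in electronic energy at ωB97M-V/def2-TZVP//B3LYP-D3(BJ)/def2-SVP in the gas phase.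

What does reaching the saddle point cost each partner? The electronic distortion energy of partner A at B3LYP-D3(BJ)/def2-SVP in the gas phase, 19.3 kcal/mol, is larger than that of partner B, 8.9 kcal/mol. Against that cost stands an electronic interaction energy of -15.3 kcal/mol between the two distorted partners at the transition state at B3LYP-D3(BJ)/def2-SVP in the gas phase.

One question remains: how high is the climb from the complex?

With the saddle point and the minima on both sides kept as optimised at B3LYP-D3(BJ)/def2-SVP, the barrier in electronic energy above the complex of the two partners in the gas phase comes to 17.2 kcal/mol at B3LYP-D3(BJ)/def2-SVP, 21.1 kcal/mol at M06-2X/def2-TZVP, 14.9 kcal/mol at PBE0-D3(BJ)/def2-SVP, 22.0 kcal/mol at ωB97X-D/6-311+G(d,p) and 23.3 kcal/mol at ωB97M-V/def2-TZVP. The blind forecast of 20.0 kcal/mol for the barrier in electronic energy above the complex of the two partners at ωB97M-V/def2-TZVP//B3LYP-D3(BJ)/def2-SVP in the gas phase was 3.3 kcal/mol too low.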